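The drawing, `[c:5]1c(N(C(=O)C)C[CH:7]=[CH2:8])c(F)c(=O)n(c1)[C@H]1[C@H](OC(=O)C)[C@@H]([C@@H](COC(=O)C)O1)OC(=O)C>>n1([C@H]2[C@@H]([C@H](OC(C)=O)[C@H](O2)COC(C)=O)OC(C)=O)c[c:5]2[C@H:7]([CH2:8])CN(c2c(c1=O)F)C(C)=O`, asks for one new bond, C7-C5, and for no bond to break. C8-C7 is a double bond in the reactant and becomes single in the product, where C8 carries the radical that sits on C5 in the reactant. The step is an attack of an aryl radical on an allyl group that makes a five-membered ring.

What stands around these atoms? C5 is a carbon of the ring that bears the fluorine and the ring carbonyl. Its neighbour in that ring holds the amide nitrogen, which carries an acetyl group and the allyl chain. One methylene group links that nitrogen to C7, and C8 is the terminal carbon of the alkene. The fluorine stands on the next ring carbon along, and the ring nitrogen carries a sugar with three acetate esters.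

As a synthetic chemist, I want plain answers to a few plain questions. How far apart are C5 and C7 at the top of the climb? Has C8-C7 changed there? How high is that climb, and where does the energy of the product lie?

The two ring-forming carbons show C7-C5 of length 2.36 Å at the transition state and C7-C5 measuring 1.51 Å at the end of the path. For the alkene carbons, the optimised structures give C8-C7 at 1.33 Å at the reactant end of the path, C8-C7 measuring 1.34 Å at the saddle point and C8-C7 measuring 1.48 Å at the product end.

Now the energies: counting starts at the starting minimum, in gas-phase electronic energy. Behind both energies and geometries stands a neural network potential, OrbMol v2. The climb comes out as a 1.3 kcal/mol barrier. Closing the ring comes with a -37.8 kcal/mol reaction energy from one end of the path to the other. A single initial conformer underlies the barrier. The potential stands in for ωB97M-V with def2-TZVPD.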